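`C1CC1[N+:3](=[CH2:4])[O-:6].N#C/[CH:5]=[CH:7]\C#N`

On the dipole side, the methylene end C4 is double-bonded to N3, and N3 carries a cyclopropyl group and the formally negative O6. On the alkene side, C5 and C7 each bear one cyano group and one hydrogen, and the two cyano groups stand cis across the C5-C7 double bond. The step as drawn is `C1CC1[N+:3](=[CH2:4])[O-:6].N#C/[CH:5]=[CH:7]\C#N>>N#C[C@H:5]1[CH2:4][N:3](C2CC2)[O:6][C@H:7]1C#N`. As drawn, from left to right, this step is a 1,3-dipolar cycloaddition of a nitrone to an alkene. The bonds C4-C5 and O6-C7 form, so a five-membered ring closes. C4-N3 and C5-C7 each drop to a single bond.

The forecaster reasoned that the unsubstituted C4 would be exposed, and mistook it for the nucleophilic end, which in a nitrone is the oxygen. The cyclopropyl group should push electron density into the dipole. The two cyano groups should lower the acceptor orbital of the alkene and stabilise the negative charge building at C5 and C7. The forecaster concluded that both new bonds would grow in one cyclic transition state and that the matched partners would allow a ready addition. Two pi bonds should give way to two sigma bonds. The forecaster judged that this gain would outweigh the cost of eclipsing in the saturated ring.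

Unless the sentence names something else, read every energy as electronic energy at ωB97M-V/def2-TZVP on geometries from B3LYP-D3(BJ)/def2-SVP in the gas phase and every barrier as measured from the separated molecules. The climb to the saddle point comes out as a 6.3 kcal/mol barrier at ωB97M-V/def2-TZVP//B3LYP-D3(BJ)/def2-SVP in the gas phase, in electronic energy, above the separated molecules. For the height of that saddle point, the blind forecast of 10.5 kcal/mol for the barrier in electronic energy above the separated molecules at ωB97M-V/def2-TZVP//B3LYP-D3(BJ)/def2-SVP in the gas phase proved 4.2 kcal/mol too high.

The next rung on the ladder of energies is a 7.8 kcal/mol barrier at ωB97M-V/def2-TZVP//B3LYP-D3(BJ)/def2-SVP in the gas phase, in electronic energy with zero-point energy, above the separated molecules. The enthalpy of activation is the difference in enthalpy between the transition state and the starting point of the count, the heat taken up on reaching the saddle point at constant pressure. The calculation then gives a 7.3 kcal/mol barrier at ωB97M-V/def2-TZVP//B3LYP-D3(BJ)/def2-SVP in the gas phase, in enthalpy, above the separated molecules. Free energy comes next, as a 20.3 kcal/mol barrier at ωB97M-V/def2-TZVP//B3LYP-D3(BJ)/def2-SVP in the gas phase, in free energy (harmonic, 1 atm), above the separated molecules. A change of standard state gives an 18.4 kcal/mol barrier at ωB97M-V/def2-TZVP//B3LYP-D3(BJ)/def2-SVP in the gas phase, in free energy (harmonic, 1 M), above the separated molecules. The treatment of the low modes gives a 20.9 kcal/mol barrier at ωB97M-V/def2-TZVP//B3LYP-D3(BJ)/def2-SVP in the gas phase, in free energy (low modes after Grimme, 1 atm), above the separated molecules. With that treatment and the same change of standard state, the value is a 19.0 kcal/mol barrier at ωB97M-V/def2-TZVP//B3LYP-D3(BJ)/def2-SVP in the gas phase, in free energy (low modes after Grimme, 1 M), above the separated molecules.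

So far every count has started from the separated molecules. The two partners also form a complex at the reactant end of the path, and this minimum is a second zero. From it the calculation finds a 14.5 kcal/mol barrier at ωB97M-V/def2-TZVP//B3LYP-D3(BJ)/def2-SVP in the gas phase, in electronic energy, above the complex of the two partners. The matching free-energy figure is a 16.2 kcal/mol barrier at ωB97M-V/def2-TZVP//B3LYP-D3(BJ)/def2-SVP in the gas phase, in free energy (low modes after Grimme, 1 M), above the complex of the two partners.

The path ends in the ring. The blind forecast of -36.0 kcal/mol for the reaction energy in electronic energy between the separate, relaxed molecules of the two sides at ωB97M-V/def2-TZVP//B3LYP-D3(BJ)/def2-SVP in the gas phase proved 4.4 kcal/mol too low. The step has a -31.6 kcal/mol reaction energy at ωB97M-V/def2-TZVP//B3LYP-D3(BJ)/def2-SVP in the gas phase, in electronic energy, between the separate, relaxed molecules of the two sides. The path has a -18.8 kcal/mol reaction energy at ωB97M-V/def2-TZVP//B3LYP-D3(BJ)/def2-SVP in the gas phase, in electronic energy, between the minima at the two ends of the path. The path also carries a -10.5 kcal/mol reaction energy at B3LYP-D3(BJ)/def2-SVP in the gas phase, in electronic energy, between the minima at the two ends of the path.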